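`CO[C:4](=[O:6])[CH-:7][N+:8]#[C:2]C1CCCC1`

I start with the groups. C7 bears one hydrogen and the formal negative charge. On one side of C7 sits the ester carbon C4, with its carbonyl oxygen O6 and a methoxy group. On the other side sits N8, with the formal positive charge. N8 is triple-bonded to C2, and C2 carries the cyclopentyl ring. Here is the reaction as drawn: `CO[C:4](=[O:6])[CH-:7][N+:8]#[C:2]C1CCCC1>>CO[c:4]1[o:6][c:2](C2CCCC2)[n:8][cH:7]1`. The step drawn here, read from left to right, is a ring closure of a C-acyl nitrile ylide to an oxazole.

Now I read off what has to change. One new bond forms, C2-O6, and it closes the ring. The product holds a five-membered ring. C4-O6 drops to a single bond. C7-C4 rises to a double bond. C2-N8 is drawn triple on the left and drops to a double bond. The methoxy group stays on C4 and the cyclopentyl ring stays on C2.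

That settles the structures, and I move on to the energy. How high is the saddle point on the way to the ring? From which point do I count? How far does the number move when the geometries stay and the level changes?

I need a convention for all of this. Unless something else is named, barriers are counted from the reactant at its lowest located minimum and given in electronic energy, in the gas phase, at ωB97M-V/def2-TZVP//B3LYP-D3(BJ)/def2-SVP. The calculation gives the step a 6.1 kcal/mol barrier at ωB97M-V/def2-TZVP//B3LYP-D3(BJ)/def2-SVP in the gas phase, in electronic energy, above the reactant at its lowest located minimum.

Now the starting point. The reactant end of the path is a minimum of its own. Counting from there, I get a 5.5 kcal/mol barrier at ωB97M-V/def2-TZVP//B3LYP-D3(BJ)/def2-SVP in the gas phase, in electronic energy, above the minimum at the reactant end of the path.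

Next I take the level, and I keep the structures untouched. With the saddle point and the minima on both sides kept as optimised at B3LYP-D3(BJ)/def2-SVP, the barrier in electronic energy above the reactant at its lowest located minimum in the gas phase comes to 8.1 kcal/mol at B3LYP-D3(BJ)/def2-SVP, 8.5 kcal/mol at B3LYP-D3(BJ)/def2-TZVP, 8.0 kcal/mol at ωB97X-D/6-311+G(d,p), 8.1 kcal/mol at ωB97X-D/def2-TZVP and 6.1 kcal/mol at ωB97M-V/def2-TZVP.

I set each of the other values beside the value at the level of the geometry. From B3LYP-D3(BJ)/def2-SVP to B3LYP-D3(BJ)/def2-TZVP//B3LYP-D3(BJ)/def2-SVP the barrier, counted from the reactant at its lowest located minimum, moves by 0.4 kcal/mol: the two values count as about the same; both barriers are in electronic energy in the gas phase. Next, from B3LYP-D3(BJ)/def2-SVP to ωB97X-D/6-311+G(d,p)//B3LYP-D3(BJ)/def2-SVP the barrier, counted from the reactant at its lowest located minimum, moves by 0.1 kcal/mol: the two values count as about the same; both barriers are in electronic energy in the gas phase. And from B3LYP-D3(BJ)/def2-SVP to ωB97X-D/def2-TZVP//B3LYP-D3(BJ)/def2-SVP the barrier, counted from the reactant at its lowest located minimum, moves by 0.0 kcal/mol: the two values count as about the same; both barriers are in electronic energy in the gas phase.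

One question is left: where does the step lead? I note a reaction energy of -26.9 kcal/mol at ωB97M-V/def2-TZVP//B3LYP-D3(BJ)/def2-SVP in the gas phase, in electronic energy, between the minima at the two ends of the path. I also note a reaction energy of -19.4 kcal/mol at B3LYP-D3(BJ)/def2-SVP in the gas phase, in electronic energy, between the minima at the two ends of the path.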